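`C/[N+:5]([CH2-:7])=[CH:8]\C.CO[C:4]#[C:3]C`

Which bonds have to be made and broken among C3, C4, N5, C7 and C8 in `C/[N+:5]([CH2-:7])=[CH:8]\C.CO[C:4]#[C:3]C>>CO[C:4]1=[C:3](C)[C@H:8](C)[N:5](C)[CH2:7]1`?

The step drawn here, read from left to right, is a 1,3-dipolar cycloaddition of an azomethine ylide to an alkyne.

Start on the left. The azomethine ylide `[CH2-:7]/[N+:5](C)=[CH:8]/C` has the positive formal charge on N5, which carries a methyl group and a double bond to C8. C7 is a methylene end bonded to N5, and it bears the negative formal charge. C8 carries a methyl group and one hydrogen. Its partner `C[C:3]#[C:4]OC` is an alkyne with the triple bond C3-C4, a methoxy group on C4 and a methyl group on C3.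

What do you have to make? C8-C3 forms, and C7-C4 forms. What do you have to break? No bond is lost outright: C8-N5 drops to a single bond, and C3-C4, triple on the left, is double on the right.

On the right stands `CO[C:4]1=[C:3](C)[C@H:8](C)[N:5](C)[CH2:7]1`, a neutral five-membered ring of N5, C7, C4, C3 and C8. Where have the formal charges gone? Neither N5 nor C7 carries one now, and N5 is an amine nitrogen with three single bonds. C4 holds the methoxy oxygen on the ring double bond, which makes the product an enol ether. And C8? It is a stereocentre, drawn with one defined configuration.

Both levels are run on one set of geometries, from B3LYP-D3(BJ)/def2-SVP; a reaction energy is the difference between the separate, relaxed molecules of the two sides; all energies are electronic energies in the gas phase. For this step the calculation gives a reaction energy of -87.3 kcal/mol at B3LYP/def2-SVP and of -94.9 kcal/mol at B3LYP-D3(BJ)/def2-SVP; that is a shift of -7.6 kcal/mol. Within the class, over 482 counted steps, shifts run from -9.2 kcal/mol to -6.0 kcal/mol in eight cases of ten, with a median of -7.4 kcal/mol; this step, one of those counted, lies inside that span. As to a further step of the class, take 7.4 kcal/mol off the value at B3LYP/def2-SVP, and the result estimates its reaction energy at B3LYP-D3(BJ)/def2-SVP, usually to within 1.8 kcal/mol (how far the span above reaches from its median); it is the shift's spread that the margin measures: how near either level comes to the true value is another matter. Applied to this step, the rule turns -87.3 kcal/mol into -94.7 kcal/mol (less 7.4 kcal/mol), where B3LYP-D3(BJ)/def2-SVP gives -94.9 kcal/mol, 0.2 kcal/mol away, inside the margin.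

How often such an estimate holds was counted on some computed cases of the class; for further cases it may hold less often.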